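Three bonds have to be made or broken in `C[Si](C)(C)O[C:4]1=[CH:11][CH2:1][CH:8]=[C:3](C)[CH2:9]1>>C[Si](C)(C)O[c:4]1[cH:11][cH:1][cH:8][c:3](C)[cH:9]1.[H][H]`: H1-H9 forms, H1-C1 breaks and C9-H9 breaks.

As drawn, from left to right, this step is a loss of dihydrogen from a cyclohexa-1,4-diene to an arene.

The reactant is a six-membered ring of carbon atoms with two double bonds, C4-C11 and C8-C3, and two saturated ring carbons, C1 and C9. Each of these two saturated carbons carries two hydrogens, and one of each pair is named here after its carbon: H1 sits on C1 and H9 on C9. The new H1-H9 bond therefore joins two atoms that start on different ring carbons. C1 and C9 are linked in the ring by two routes, one through C11 and C4, the other through C8 and C3. Each of them keeps its unnamed hydrogen in the arene.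

The reacting carbons differ in what stands next to them. C4 carries an oxygen atom, and that oxygen is bonded to a silicon atom bearing three methyl groups. C3 carries a methyl group. C3 and C4 are both bonded directly to C9, so C9 stands between the two substituted ring carbons. C1 has other neighbours: C11 and C8 each carry one hydrogen and no substituent, and the substituted carbons stand one atom further out on each route.

The ring bonds change in the same step. C1-C8, C1-C11, C3-C9 and C9-C4 are single as drawn in the reactant, and each gains double-bond character. C8-C3 and C4-C11 are double as drawn in the reactant, and they become bonds of the arene ring. The bonds to the oxygen atom and to the methyl group on C3 stand outside this list of changes. The arene carries both substituents on the same ring atoms, C4 and C3, with C9 between them, now bearing one hydrogen. One reactant thus gives two products, the substituted arene and dihydrogen.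

At B3LYP-D3(BJ)/def2-SVP in the gas phase: electronic energies, counted from the minimum at the reactant end of the path; a bond's progress is the share made of its change in Wiberg bond order between the path's two ends.

48.7 kcal/mol is the barrier, -0.6 kcal/mol the reaction energy.

The saddle point has H1-H9 at 1.04 Å (bond order 0.42), H1-C1 at 1.51 Å (bond order 0.46) and C9-H9 at 1.50 Å (bond order 0.47).

There the three forming and breaking bonds have come 47% of their way on the mean; in its class, 45 steps computed alike, the median is 47% and eight of ten lie between 46% and 48%: this step lies at that median.

Of these steps the half with a reaction energy of -3.4 kcal/mol or under has its saddle points at a median of 46%, the other half at 48%: in this class the bonds have come less far at the saddle points of the more downhill steps; this step is of the less downhill half.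

Three classes, computed alike and ordered by their median reaction energies, each with that median and, behind it, the median of how far the bonds have come at its saddle points: 274 steps of the kind a retro-Diels-Alder loss of dinitrogen from a 3,6-dihydropyridazine to a diene: -31.5 kcal/mol, 38%; 174 steps of the kind a 6 pi electrocyclic ring closure: -22.7 kcal/mol, 40%; this step's own class, 45 steps: -3.4 kcal/mol, 47%.

Within one point of the median of this step's class: there lie eight of ten or more of its steps, and so much a next step of the class has to allow for; less far the more downhill that next step is.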